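What sits on or next to the reacting atoms can be read from the structures: `C/[CH:6]=[N+:5](/C)[O-:1].N#CC[N:8]=[CH2:9]>>C[C@H:6]1[N:5](C)[O:1][CH2:9][N:8]1CC#N`.

The step drawn here, read from left to right, is a 1,3-dipolar cycloaddition of a nitrone to an imine.

What does the nitrone carry? Its carbon, C6, bears one methyl group and one hydrogen and is double-bonded to N5. N5 bears a second methyl group and the oxygen O1, with a formal positive charge on N5 and a formal negative charge on O1.

What does the imine carry? Its nitrogen, N8, bears a cyanomethyl group, and its carbon, C9, is a methylene end with two hydrogens. The cyano group is joined to N8 through one methylene carbon.

Which bonds change? Two bonds form: C6-N8 forms between the nitrone's carbon and the imine's nitrogen, and O1-C9 forms between the nitrone's oxygen and the methylene end. C6-N5 drops to a single bond, and N8-C9 drops to a single bond.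

What does the product look like? It holds a five-membered ring of O1, N5, C6, N8 and C9, with no formal charge on N5 or O1. C6 has four different neighbours, namely hydrogen, the methyl group, N5 and N8, and is drawn as a stereocentre.

Each barrier stands above the separated molecules; no structure was relaxed in a solvent model: each such model acts on the gas-phase geometries as they are; the level is B3LYP-D3(BJ)/def2-SVP throughout, and the kind of energy is electronic. The transition state computed for this step is the exo one.

The barrier of this step is 14.1 kcal/mol in a conductor-like polarizable continuum model of acetonitrile, 12.9 kcal/mol in the SMD (solvation model based on density) continuum model of acetonitrile, and the shift is -1.2 kcal/mol.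

In the class as counted, 65 steps, the shift of the barrier has -1.1 kcal/mol as its median and -1.7 kcal/mol to -0.6 kcal/mol as the span of eight in ten; this step belongs to those counted and lies within that span.

Where a further step of this class comes in, its barrier in the conductor-like model of acetonitrile less 1.1 kcal/mol stands for the one in the SMD model of acetonitrile, in most cases within 0.6 kcal/mol (so far does the span reach from its median); the margin takes up the spread of the shift: how near a continuum model comes to a real solvent is another matter; with 0.6 kcal/mol of margin on 1.1 kcal/mol, eight cases of ten share the sign of the shift, while its size runs from -1.7 kcal/mol to -0.6 kcal/mol.

With this step's own numbers the rule reads 14.1 kcal/mol less 1.1 kcal/mol, or 13.0 kcal/mol; computed in the SMD model of acetonitrile, the barrier is 12.9 kcal/mol; the gap, 0.1 kcal/mol, lies inside the margin; the barrier in the conductor-like model of acetonitrile, left as it is, lies 1.2 kcal/mol from the value computed in the SMD model of acetonitrile.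

How often such an estimate holds was counted on some computed cases of the class; for further cases it may hold less often.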